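What can be read from the drawings alone? The first molecule, `CO[c:8]1o[cH:2][cH:6][cH:9]1`, is a five-membered ring holding one oxygen, and a methoxy group sits on C8, while C2 on the other side of the ring oxygen carries only hydrogen. The second molecule, `C/[CH:3]=[CH:1]/C=O`, has a double bond between C3 and C1, with a methyl group on C3 and an aldehyde group on C1. In the product `CO[C@:8]12O[C@H:2]([CH:6]=[CH:9]1)[C@H:1](C=O)[C@H:3]2C` the bond C8-C3 forms and the bond C2-C1 forms. C9-C6 rises to a double bond, and C3-C1 drops to a single bond. The ring oxygen ends as a bridge between C8 and C2. The reacting atoms make a ring of six atoms at the transition state, which is endo with the enal s-cis.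

How high is the climb, judged from the structures alone? The forecaster reasoned that the methoxy group feeds the diene and that the aldehyde group pulls on the alkene, a pairing that should ease the step. It reasoned also that joining C8 to C3 is the electronically poorer way round, which should add to the climb. Contact between the methyl and methoxy groups was expected to add some further cost. As the ring gives up its special stabilisation and the product is a tight bicycle, the forecaster expected only a limited release of energy.

Before any energy can be quoted its convention has to be known: the level is ωB97M-V/def2-TZVP//B3LYP-D3(BJ)/def2-SVP in the gas phase and the energies are given in electronic energy, unless something else is named; a barrier is counted from the separated molecules. For this saddle point the calculation gives a barrier of 21.4 kcal/mol in electronic energy above the separated molecules at ωB97M-V/def2-TZVP//B3LYP-D3(BJ)/def2-SVP in the gas phase. The blind forecast of 19.5 kcal/mol for the barrier in electronic energy above the separated molecules at ωB97M-V/def2-TZVP//B3LYP-D3(BJ)/def2-SVP in the gas phase came out 1.9 kcal/mol too low, which counts as a hit. The two sides of the equation are separated by a reaction energy of -13.7 kcal/mol in electronic energy between the separate, relaxed molecules of the two sides at ωB97M-V/def2-TZVP//B3LYP-D3(BJ)/def2-SVP in the gas phase. On that quantity, the blind forecast of -13.0 kcal/mol for the reaction energy in electronic energy between the separate, relaxed molecules of the two sides at ωB97M-V/def2-TZVP//B3LYP-D3(BJ)/def2-SVP in the gas phase came out 0.7 kcal/mol too high, which counts as a hit.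

What does the same saddle point give when the method is changed? Here with the saddle point and the minima on both sides kept as optimised at B3LYP-D3(BJ)/def2-SVP, the barrier in electronic energy above the separated molecules in the gas phase comes to 17.3 kcal/mol at B3LYP-D3(BJ)/def2-SVP, 22.3 kcal/mol at B3LYP-D3(BJ)/def2-TZVP, 21.7 kcal/mol at M06-2X/def2-TZVP, 21.9 kcal/mol at ωB97X-D/6-311+G(d,p) and 21.4 kcal/mol at ωB97M-V/def2-TZVP. Counted as shifts, set against B3LYP-D3(BJ)/def2-SVP, B3LYP-D3(BJ)/def2-TZVP//B3LYP-D3(BJ)/def2-SVP raises the barrier, counted from the separated molecules, by 4.9 kcal/mol, both in electronic energy in the gas phase. Likewise set against B3LYP-D3(BJ)/def2-SVP, M06-2X/def2-TZVP//B3LYP-D3(BJ)/def2-SVP raises the barrier, counted from the separated molecules, by 4.4 kcal/mol, both in electronic energy in the gas phase. Then set against B3LYP-D3(BJ)/def2-SVP, ωB97X-D/6-311+G(d,p)//B3LYP-D3(BJ)/def2-SVP raises the barrier, counted from the separated molecules, by 4.5 kcal/mol, both in electronic energy in the gas phase.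

What does a surrounding medium do? For the polar medium, going from the gas phase to the SMD (solvation model based on density) continuum model of acetonitrile at B3LYP-D3(BJ)/def2-SVP, in electronic energy, raises the barrier, counted from the separated molecules, by 1.1 kcal/mol. For toluene, going from the gas phase to the SMD (solvation model based on density) continuum model of toluene at B3LYP-D3(BJ)/def2-SVP, in electronic energy, raises the barrier, counted from the separated molecules, by 1.1 kcal/mol.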